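`C[C@H:6]1[C:9](=[O:1])[CH2:5][CH:3]=[C:2]1c1cccc([N+](=O)[O-])c1`

Read the ketone from its reacting atoms outward: C6 carries a methyl group and one hydrogen, C2 beside it carries a phenyl ring with a nitro group in the meta position, and C5 is a methylene group lying between the carbonyl carbon C9 and the alkene carbon C3. The reaction as drawn is `C[C@H:6]1[C:9](=[O:1])[CH2:5][CH:3]=[C:2]1c1cccc([N+](=O)[O-])c1>>C/[CH:6]=[C:2](/c1cccc([N+](=O)[O-])c1)[CH:3]=[CH2:5].[C-:9]#[O+:1]`. As drawn, from left to right, this step is a cheletropic loss of carbon monoxide from a cyclic ketone to a diene.

The ketone `C[C@H:6]1[C:9](=[O:1])[CH2:5][CH:3]=[C:2]1c1cccc([N+](=O)[O-])c1` has a five-membered ring of carbon atoms, running C9, C5, C3, C2, C6 and back to C9. C9 bears O1 as its carbonyl oxygen. The ring double bond stands between C2 and C3, and C3 holds one hydrogen. C6 is the one stereocentre drawn, and it is bonded to both C9 and C2.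

Both ring bonds to the carbonyl carbon are lost in this step: C6-C9 breaks and C5-C9 breaks. C9 departs with O1 as carbon monoxide `[C-:9]#[O+:1]`. The double bond C9-O1 of the ketone is drawn as a triple bond in that small molecule, with a negative formal charge on C9 and a positive one on O1. What remains is the open chain `[CH2:5]=[CH:3]/[C:2](=[CH:6]\C)c1cccc([N+](=O)[O-])c1`, in which C6-C2 rises to a double bond, C3-C5 rises to a double bond, and C2-C3 drops to a single bond. C6 now bears the methyl group and one hydrogen and is no longer a stereocentre, C2 keeps the aryl group, and C5 is a methylene end.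

The geometries come from B3LYP-D3(BJ)/def2-SVP; the barriers, electronic energies in the gas phase, count from the reactant at its lowest located minimum. 57.4 kcal/mol at M06-2X/def2-TZVP, 59.7 kcal/mol at ωB97M-V/def2-TZVP: this step's barrier moves by +2.3 kcal/mol between the two. Over 378 steps of the class, computed alike, that change has a median of +2.4 kcal/mol; its middle eight tenths run from +2.0 kcal/mol to +2.7 kcal/mol: this step lies inside that span. For a next step of this class computed alike: add the class's median to the barrier at M06-2X/def2-TZVP and allow for 0.4 kcal/mol: so near the sum came to the barrier at ωB97M-V/def2-TZVP in eight of ten or more of these steps. Tried on this step: 59.8 kcal/mol expected, 59.7 kcal/mol found at ωB97M-V/def2-TZVP: off by 0.1 kcal/mol, inside the allowance.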